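Let us start with what is drawn on the board. The azide `[N-:7]=[N+:2]=[N:6]c1ccc(Cl)cc1` carries its para-chlorophenyl ring on N6, N2 is the central nitrogen with the formal positive charge, and N7 is the free end with the formal negative charge. The alkene `[CH2:1]=[C:4](C)C` has two methyl groups on C4, while C1 is a bare methylene end. In the product `C[C:4]1(C)[CH2:1][N:7]=[N:2][N:6]1c1ccc(Cl)cc1` the bond N6-C4 forms and the bond N7-C1 forms, and C4-C1 and N2-N6 each drop to a single bond. The reacting atoms form a ring of five atoms at the transition state.

What would one say about the height of the climb from the structures alone? The forecaster reasoned that the azide would have to bend away from its linear shape toward that of the ring, and that both partners would give up delocalisation on the way. It reasoned that the two methyl groups on C4 should make the new bond to nitrogen somewhat harder to form than at a less substituted carbon. For the energy of reaction, the forecaster argued that trading two pi bonds for two sigma bonds should release a good deal of energy. It thought that the azo unit kept in the ring, the eclipsing there and a partly disturbed conjugation of the aryl group with N6 would take some of that back.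

Now we need a convention: the level is ωB97M-V/def2-TZVP//B3LYP-D3(BJ)/def2-SVP in the gas phase and the energies are given in electronic energy, unless something else is named; a barrier is counted from the separated molecules. For the saddle point the calculation finds a barrier of 19.8 kcal/mol in electronic energy above the separated molecules at ωB97M-V/def2-TZVP//B3LYP-D3(BJ)/def2-SVP in the gas phase. On that height, the blind forecast of 20.0 kcal/mol for the barrier in electronic energy above the separated molecules at ωB97M-V/def2-TZVP//B3LYP-D3(BJ)/def2-SVP in the gas phase was 0.2 kcal/mol too high, which counts as a hit. Across the whole step we get a reaction energy in electronic energy between the separate, relaxed molecules of the two sides at ωB97M-V/def2-TZVP//B3LYP-D3(BJ)/def2-SVP in the gas phase that comes to -28.3 kcal/mol. The blind forecast of -30.0 kcal/mol for the reaction energy in electronic energy between the separate, relaxed molecules of the two sides at ωB97M-V/def2-TZVP//B3LYP-D3(BJ)/def2-SVP in the gas phase was 1.7 kcal/mol too low, which counts as a hit.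

The same saddle point can be quoted in other kinds of energy, and we walk through them in turn. With zero-point energy we write down a barrier of 20.8 kcal/mol in electronic energy with zero-point energy above the separated molecules at ωB97M-V/def2-TZVP//B3LYP-D3(BJ)/def2-SVP in the gas phase. Next, going from electronic energy to enthalpy at B3LYP-D3(BJ)/def2-SVP in the gas phase moves the barrier, counted from the separated molecules, by 0.5 kcal/mol, which counts as about the same. Then comes the step to free energy: going from electronic energy to free energy (harmonic, 1 atm) at B3LYP-D3(BJ)/def2-SVP in the gas phase raises the barrier, counted from the separated molecules, by 13.2 kcal/mol. That leaves us with a barrier of 33.0 kcal/mol in free energy (harmonic, 1 atm) above the separated molecules at ωB97M-V/def2-TZVP//B3LYP-D3(BJ)/def2-SVP in the gas phase. In the treatment of low modes after Grimme, the entropy of each vibration lies between that of a harmonic oscillator and that of a free rotor, closer to the rotor the softer the vibration is, while zero-point energy and enthalpy stay harmonic. Treated that way, the board shows a barrier of 33.9 kcal/mol in free energy (low modes after Grimme, 1 atm) above the separated molecules at ωB97M-V/def2-TZVP//B3LYP-D3(BJ)/def2-SVP in the gas phase. Finally we change the standard state, and the harmonic value becomes a barrier of 31.1 kcal/mol in free energy (harmonic, 1 M) above the separated molecules at ωB97M-V/def2-TZVP//B3LYP-D3(BJ)/def2-SVP in the gas phase.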